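`c1([CH:7]=[O:9])ccc(Oc2no[n+]([O-])c2C)cc1.CC1N(C)[C:6]N(C)C=1C.CO`

What does it cost to join C6 to C7? I write the step down: `c1([CH:7]=[O:9])ccc(Oc2no[n+]([O-])c2C)cc1.CC1N(C)[C:6]N(C)C=1C.CO>>c1(no[n+]([O-])c1C)Oc1ccc(cc1)[C@H:7]([O-:9])[c:6]1n(C)c(C)c([n+]1C)C.CO`. The change drawn is an addition of an N-heterocyclic carbene to an aldehyde, with methanol beside the oxygen.

I read the partners. The tetramethylimidazolylidene is a five-membered ring with two nitrogens. Each nitrogen bears a methyl group, and each of the other two ring carbons bears one too. C6 sits between the nitrogens. The substrate has C7 as its aldehyde carbon, double-bonded to O9 and carrying a hydrogen and a benzene ring. Para to C7, an ether oxygen ties that benzene ring to a second five-membered ring. That second ring holds two carbons, two nitrogens and one oxygen. It stays as drawn on both sides. The methanol stands unchanged on both sides too.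

Now the bonds. C7-C6 has to form. C7-O9 falls to a single bond. In the product O9 bears a formal negative charge, and the ring of C6 a formal positive one.

I ask two things. How close do C6 and C7 stand at the saddle point? How much of the double bond does C7-O9 keep there?

I note that bond orders are Wiberg's, computed with GFN2-xTB. The saddle point has C7-C6 measuring 2.09 Å at the saddle point, and I set C7-C6 with a bond order of 0.39 beside it. For the other bond I find C7-O9 with a bond order of 1.56. The finished bond shows a C7-C6 separation of 1.55 Å at the product end.

Now the energy. A neural network potential named OrbMol v2 yielded the energies and coordinates. The potential approximates ωB97M-V with def2-TZVPD. The electronic energies were corrected by a small network trained on like steps at the potential's target DFT level. For what comes next, the scale is gas-phase free energy (298 K and 1 atm, low modes after Grimme), from the minimum at the start of the path; at the reactant end the molecules form one complex. Joining C6 to C7 comes with a 7.0 kcal/mol barrier. I close the step with a reaction energy that comes to -1.6 kcal/mol, between the minima at either end, with the products still together as one complex. Just one starting conformer and arrangement of the partners was followed. A hydrogen bond that is not drawn joins a hydroxyl hydrogen of the methanol to O9 at all three points. The thermal terms stem from the uncorrected potential.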